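`O=[C:5]([N:3]=[N+:2]=[N-:1])[c:8]1ccc(OC(F)(F)F)cc1>>[N:1]#[N:2].O=[C:5]=[N:3][c:8]1ccc(OC(F)(F)F)cc1`

`O=C(c1cc[c:8]([C:5](=O)[N:3]=[N+:2]=[N-:1])cc1)C(F)(F)F>>[N:1]#[N:2].O=C(c1cc[c:8]([N:3]=[C:5]=O)cc1)C(F)(F)F`

The two reactions shown share their class: either one, taken from left to right as drawn, is a Curtius rearrangement.

The trifluoromethoxy member and the trifluoroacetyl member work on the same stretch of atoms: a benzene ring whose carbon C8 carries the carbonyl carbon C5, with the azide chain N3, N2, N1 on C5. On the left-hand side of each reaction stands one molecule, an acyl azide. On the right-hand side stand two molecules: dinitrogen, made of N1 and N2, and an aryl isocyanate, in which N3 stands on the ring and C5 stands between N3 and the oxygen.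

The right-hand side has a bond that the left-hand side lacks: C8-N3 forms, so the ring carbon that held carbon now holds nitrogen. C8-C5 breaks and N3-N2 breaks, which leaves N1 and N2 as a separate molecule. C5-N3 rises to a double bond, and N2-N1 rises to a triple bond.

The one group that is changed is the ring substituent: a trifluoromethoxy group in the trifluoromethoxy member, joined to the ring through its oxygen, and a trifluoroacetyl group in the trifluoroacetyl member, joined through its own carbonyl carbon. On both sides it stands on the ring carbon para to C8, so it is on none of the atoms whose bonds change and next to none of them; C8 carries C5 on the left-hand side and N3 on the right-hand side.

The four numbers rest on the structures optimised in the gas phase; the reaction energies compared are electronic ones, from the single level B3LYP-D3(BJ)/def2-SVP; lower means more negative or less positive, and a lower member is named only where the two differ by more than 1.0 kcal/mol; one definition serves both members: right-hand side less left-hand side, taken between the separate, relaxed molecules of the two sides.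

In the gas phase the reaction energy of the trifluoromethoxy member is -43.5 kcal/mol and that of the trifluoroacetyl member -46.0 kcal/mol; the two differ by 2.5 kcal/mol, with the trifluoroacetyl member the lower.

In a conductor-like polarizable continuum model of toluene, -43.4 kcal/mol is computed as the reaction energy of the trifluoromethoxy member, -45.8 kcal/mol as that of the trifluoroacetyl member, so that the trifluoroacetyl member lies 2.4 kcal/mol lower.

Run the trifluoroacetyl member's reaction forwards and the trifluoromethoxy member's backwards, on paper: the energy of that exchange is the trifluoroacetyl member's reaction energy less the trifluoromethoxy member's.

The step from the gas phase to the conductor-like model of toluene changes the reaction energy of the trifluoromethoxy member by +0.1 kcal/mol and that of the trifluoroacetyl member by +0.2 kcal/mol: the difference goes from -2.5 kcal/mol to -2.4 kcal/mol, a change of 0.1 kcal/mol.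

From 203 reactions of this class 297 pairs were formed and counted: by size, reaction energies shift by 0.3 kcal/mol in the median and differences change by 0.2 kcal/mol; eight in ten differences change by no more than 0.5 kcal/mol; a lower member is named in the gas phase in 148 pairs; in the conductor-like model of toluene that member stays lower in 139, gives way in none, and the call is too close in 9; this pair is part of that count.

On a further pair from this class, carry the difference in the gas phase over unchanged; eight times out of ten the difference in the conductor-like model of toluene lies within 0.5 kcal/mol of that; the lower member stays the lower in 139 of 148 pairs that can be ranked; for a single reaction energy the median shift is 0.3 kcal/mol, above the difference's 0.2 kcal/mol yet under two times that; the counts compare one setting with the other and give no verdict on the continuum model.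

The rule, applied to this pair, misses by 0.1 kcal/mol, within the 0.5 kcal/mol allowed; the ranking is the same both times: the trifluoroacetyl member lies lower in the gas phase and in the conductor-like model of toluene.

How often such an estimate holds was counted on some computed cases of the class; for further cases it may hold less often.

B3LYP-D3(BJ)/def2-SVP puts the gas-phase reaction energies too high: on the same geometries ωB97M-V/def2-TZVP gives -52.6 kcal/mol for the trifluoromethoxy member and -54.7 kcal/mol for the trifluoroacetyl member.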